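`C[C@H:5]1[CH:6]=[C:3](C2CCC2)[CH2:8][S:7]1(=O)=O>>C/[CH:5]=[CH:6]/[C:3](C1CCC1)=[CH2:8].O=[S:7]=O`

`CC(C)[C:3]1=[CH:6][C@H:5](C)[S:7](=O)(=O)[CH2:8]1>>CC(C)[C:3](/[CH:6]=[CH:5]/C)=[CH2:8].O=[S:7]=O`

As drawn, from left to right, either reaction is a cheletropic loss of sulfur dioxide from a 3-sulfolene to a diene.

The cyclobutyl member and the isopropyl member share the same ring, with the same labels. Each reactant is a five-membered ring of four carbon atoms and one sulfur atom. S7 carries two oxygen atoms and is bonded to C5 and C8. C5 is a stereocentre bearing a methyl group and a hydrogen, C8 is a methylene carbon, and a double bond joins C6 to C3. In both reactions C5-S7 breaks and C8-S7 breaks. C5-C6 rises to a double bond, C3-C8 rises to a double bond, and C6-C3 drops to a single bond. The one change between the members is the group on C3: a cyclobutyl group in the cyclobutyl member, an isopropyl group in the isopropyl member. C3 is an end of neither breaking bond; it stands next to C8, which loses its bond to S7. The products are sulfur dioxide, holding S7 and its two oxygen atoms, and an open-chain diene whose carbon chain runs C5, C6, C3, C8, with the methyl group on C5, a trans double bond at C5-C6, a terminal methylene at C8 and the varied group on C3.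

The barriers are told in electronic energy, in the gas phase; which barrier is the lower is said only for gaps over 1.0 kcal/mol; for either member a barrier is the height above the reactant at its lowest located minimum; one set of geometries, from B3LYP-D3(BJ)/def2-SVP, serves both levels. At M06-2X/def2-TZVP, the cyclobutyl member has a barrier of 32.7 kcal/mol and the isopropyl member one of 31.5 kcal/mol; the isopropyl member's is the lower by 1.2 kcal/mol. At ωB97M-V/def2-TZVP the barrier is 34.5 kcal/mol for the cyclobutyl member and 33.6 kcal/mol for the isopropyl member: the two lie 0.9 kcal/mol apart, too close to call. Between M06-2X/def2-TZVP and ωB97M-V/def2-TZVP the two barriers move by +1.8 kcal/mol (the cyclobutyl member) and +2.1 kcal/mol (the isopropyl member); with its sign, as the isopropyl member's barrier less the cyclobutyl member's, the gap reads -1.2 kcal/mol and then -0.9 kcal/mol: a move of 0.3 kcal/mol. Across 397 counted pairs of 293 reactions in this class, the sizes of the moves have these medians: 2.1 kcal/mol for a barrier, 0.2 kcal/mol for a gap; for eight of ten gaps the move is 0.4 kcal/mol or less; the order that is called at M06-2X/def2-TZVP, in 240 pairs, stands at ωB97M-V/def2-TZVP in 227, is turned round in none and is too close to call in 13; the count holds this pair too. As for a further pair of this class, the gap at ωB97M-V/def2-TZVP is estimated as the gap at M06-2X/def2-TZVP, plus or minus 0.4 kcal/mol in eight cases of ten; against a gap's 0.2 kcal/mol, a barrier's own median move is 2.1 kcal/mol: twice as much or more; these numbers leave aside how near either level comes to the truth. This pair's own move of the gap, 0.3 kcal/mol, lies within the 0.4 kcal/mol of eight in ten; the pair's order, called at M06-2X/def2-TZVP, comes too close to call at ωB97M-V/def2-TZVP.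

How often such an estimate holds was counted on some computed cases of the class; for further cases it may hold less often.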